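Here is the step on the board: `CC(C)(C)[N+:1](=[CH2:6])[O-:4].Cl[C:7]#[CH:2]>>CC(C)(C)[N:1]1[CH2:6][C:7](Cl)=[CH:2][O:4]1`. The step drawn here, read from left to right, is a 1,3-dipolar cycloaddition of a nitrone to an alkyne.

Which bonds have to be made? Two: C6-C7 forms and O4-C2 forms. And which have to be broken? None is lost outright, but C6-N1 drops to a single bond, and C7-C2 drops to a double bond from the triple bond of the alkyne. What do you see in the nitrone on the left? Its nitrogen, N1, has a formal positive charge and a tert-butyl group, and it has a double bond to the methylene carbon C6 and a single bond to O4, which has the formal negative charge. What about its partner? The alkyne has just two carbons: C7 bears the chlorine and C2 bears a hydrogen. Which end meets which? C6 meets the chlorine-bearing C7, and O4 meets the hydrogen-bearing C2. What do you find on the right? You find one neutral molecule with a five-membered ring, running N1, C6, C7, C2, O4 and back to N1, and neither N1 nor O4 has a formal charge there.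

All energies are electronic energies in the gas phase; the geometries come from B3LYP-D3(BJ)/def2-SVP and stay the same at both levels; each reaction energy is taken between the separate, relaxed molecules of the two sides. The reaction energy of this step is -47.7 kcal/mol at B3LYP/def2-SVP, -53.5 kcal/mol at B3LYP-D3(BJ)/def2-SVP: a shift of -5.8 kcal/mol. In this class, with 416 steps counted, the shift has a median of -6.9 kcal/mol, eight of ten from -8.7 kcal/mol to -5.4 kcal/mol; among those counted, this step lies inside that span. As to a further step of the class, take 6.9 kcal/mol off its reaction energy at B3LYP/def2-SVP to estimate the one at B3LYP-D3(BJ)/def2-SVP, with a margin of 1.8 kcal/mol, that span's farthest reach from its median; what the margin covers is the shift's spread among the counted steps, not the error of either level. Worked on this step, -47.7 kcal/mol less 6.9 kcal/mol makes -54.6 kcal/mol; at B3LYP-D3(BJ)/def2-SVP the calculation gives -53.5 kcal/mol, a gap of 1.1 kcal/mol, inside the margin.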